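Bonds to track in `C[C:3]#[N+:1][S-:7].CC(C)(C)[C:4]#[CH:9]>>CC(C)(C)[c:4]1[c:3](C)[n:1][s:7][cH:9]1`: C3-C4 and S7-C9 are the two new bonds on the product side. The step drawn here, read from left to right, is a 1,3-dipolar cycloaddition of a nitrile sulfide to an alkyne.

Left side, two molecules. The nitrile sulfide `C[C:3]#[N+:1][S-:7]` is a chain of three reacting atoms, C3, N1 and S7. C3 carries a methyl group and is drawn with a triple bond to N1. N1 has the formal plus charge, and S7, at the end of the chain, has the formal minus charge. The alkyne `[CH:9]#[C:4]C(C)(C)C` has its triple bond between C4 and C9. C4 carries a tert-butyl group, and C9 is the terminal carbon, with one hydrogen.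

Right side, one molecule: the isothiazole `C[c:3]1[n:1][s:7][cH:9][c:4]1C(C)(C)C`, a five-membered ring with no formal charges. The ring runs S7, N1, C3, C4, C9 and back to S7. It has the methyl group on C3, the tert-butyl group on C4, and its one ring hydrogen on C9. C3-N1 and C4-C9, each drawn triple on the left, are ring bonds on the right. No connection between atoms is gone on the product side.

By reaction energy is meant the difference between the separate, relaxed molecules of the two sides; both levels are run on one set of geometries, from B3LYP-D3(BJ)/def2-SVP; the energies are electronic, in the gas phase. At B3LYP-D3(BJ)/def2-SVP this step's reaction energy is -76.7 kcal/mol; at B3LYP-D3(BJ)/def2-TZVP it is -73.9 kcal/mol; that is a shift of +2.8 kcal/mol. Over 396 counted steps of this class, the median shift is +3.0 kcal/mol, with eight of ten between +1.8 kcal/mol and +4.3 kcal/mol; this step, one of those counted, lies inside that span. For a further step of this class, add 3.0 kcal/mol to its reaction energy at B3LYP-D3(BJ)/def2-SVP to estimate the one at B3LYP-D3(BJ)/def2-TZVP, allowing 1.3 kcal/mol (how far that span reaches from its median); such a margin covers the move from one level to the other and says nothing of the error left at the second. Applied to this step, the rule turns -76.7 kcal/mol into -73.7 kcal/mol (plus 3.0 kcal/mol); at B3LYP-D3(BJ)/def2-TZVP the calculation gives -73.9 kcal/mol; the two values lie 0.2 kcal/mol apart, inside the margin.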